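In the step `CCOC(=O)[C:5](/[CH:2]=[CH:4]\[CH:6]=[CH2:3])=[C:1]=O>>CCOC(=O)[C:5]1=[CH:2][CH:4]=[CH:6][CH2:3][C:1]1=O`, an ethyl ester group sits on C5, the carbon next to C1, and it is the one substituent on the chain of six carbons that takes part. The step drawn here, read from left to right, is a six-electron ring closure of a dienylketene to a cyclohexa-2,4-dienone. C1 is the ketene carbon that bears the oxygen; double bonds join it to that oxygen and to C5, and it carries no hydrogen. C5 has three neighbours: C1, C2 and the carbonyl carbon of the ester group. From C5 the chain runs on through C2, C4 and C6, each of which bears one hydrogen, to C3, a methylene end with two hydrogens. Two carbon-carbon double bonds stand in that stretch, between C2 and C4 and between C6 and C3, with the single bond C4-C6 between them. The double bond between C2 and C4 is drawn cis: C5 and C6 stand on the same side of it. The two ends of the chain, C1 and C3, are the atoms that become bonded.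

One new bond arises in the step: C1-C3 forms. None of the bonds along the chain breaks outright; the other five changes are changes of order. C1-C5 drops to a single bond. C5-C2 rises to a double bond. C2-C4 drops to a single bond. C4-C6 rises to a double bond. C6-C3 drops to a single bond. Read along the chain, double and single thus trade places at every link. One molecule goes in and one comes out, and no hydrogen moves: C3 is still a methylene carbon in the product `CCOC(=O)[C:5]1=[CH:2][CH:4]=[CH:6][CH2:3][C:1]1=O`, and C2, C4 and C6 still bear one hydrogen each. The product has a ring of six atoms, made up of C1, C5, C2, C4, C6 and C3. C1 is now the ketone carbon of that ring, with its oxygen still in place and C3 and C5 as its carbon neighbours. The ester group stays on C5, and none of its atoms takes part in the drawn changes. In the product C5 therefore bears the ester group, stands next to the ketone carbon C1, and is joined to C2 by a double bond.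

How far a bond has come means the share that it has made of its change in Wiberg bond order between the path's two ends; energies are electronic, at B3LYP-D3(BJ)/def2-SVP, in the gas phase, counted from the minimum at the reactant end of the path. The barrier comes to 8.0 kcal/mol, the reaction energy to -23.2 kcal/mol. The saddle point has C1-C3 at 2.18 Å (bond order 0.31). There the forming bond has come 30% of its way; in its class, 94 steps computed alike, the median is 28% and eight of ten lie between 25% and 29%: this step lies at the upper edge of that span. Cut in two at their median reaction energy, -28.2 kcal/mol, these steps part so: the more downhill half has its saddle points at a median of 27%, the other half at 28%: in this class the two halves do not part clearly; this step is of the less downhill half. Beside two other classes computed alike, from the most downhill on, each with its median reaction energy and the median of how far the bonds have come at its saddle points: 1,461 steps of the kind a 1,3-dipolar cycloaddition of a nitrile oxide to an alkene: -34.6 kcal/mol, 26%; this step's own class, 94 steps: -28.2 kcal/mol, 28%; 143 steps of the kind a [2+2] cycloreversion of a beta-lactone to a ketene and a carbonyl compound: +25.4 kcal/mol, 62%. At the more reliable ωB97M-V/def2-TZVP the median reaction energy for the 1,3-dipolar cycloaddition of a nitrile oxide to an alkene would be about -45 kcal/mol in place of -34.6 kcal/mol.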